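Before any number is trusted, it pays to ask what the drawing alone settles. The reactant is `CN[C:5](=O)[C:7](C)(O)[C-:1]=[NH2+:2]`. C7 is a saturated carbon that carries four different things: a methyl group, a hydroxyl group, the amide carbon C5 and the carbon C1. C5 is the carbonyl carbon of an amide whose nitrogen bears a methyl group. C1 is drawn with a negative formal charge and a double bond to N2, and N2 is drawn with two hydrogens and a positive formal charge. C1 has only two neighbours, C7 and N2.

The product is `CN[C:5](=O)/[C:1]([NH2:2])=[C:7](\C)O`. Here the amide carbon sits on C1, and C7 keeps its methyl and hydroxyl groups. The whole amide group has moved from one carbon to its neighbour. C5-C1 forms. C5-C7 breaks. C1-N2 drops to a single bond, leaving a neutral amino group, and C1-C7 rises to a double bond. C5, C7 and C1 are the three atoms of the ring that the reacting atoms make up at the transition state.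

What remains open after reading the drawing? How high does the energy go while C5 passes from C7 to C1? Where on the path does the transition state lie? Where does each of the two bonds to C5 stand at a given point? Is there one stage or are there several? None of this can be read from the lines of a formula, and each needs its own number.

Two conventions have to be fixed, or the numbers mean nothing. For the energies, what follows is electronic energy at B3LYP-D3(BJ)/def2-SVP in the gas phase wherever nothing else is named, with each barrier counted from the minimum at the reactant end of the path. For the bonds, bond orders are Wiberg bond orders in the IAO basis.

The place to look at the start is C5 and its two partners, the old one and the new one. The calculation finds that at 2% of the stretch of the path in which the bonds change the electronic energy at B3LYP-D3(BJ)/def2-SVP in the gas phase is 8.2 kcal/mol above the minimum at the reactant end of the path, with C5-C1 at 2.24 Å (bond order 0.07), C5-C7 at 1.61 Å (0.83).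

What has to be known next is the top of the path and its position. According to the calculation, the transition state lies at 36% of the stretch of the path in which the bonds change. There the migrating carbon has to be checked against both partners again: at 36% of the stretch of the path in which the bonds change the electronic energy at B3LYP-D3(BJ)/def2-SVP in the gas phase is 22.7 kcal/mol above the minimum at the reactant end of the path, with C5-C1 at 1.91 Å (bond order 0.44), C5-C7 at 1.90 Å (0.44). As for the overall verdict on its position, judged by how far the bond changes have come, the transition state is central.

Does either bond to C5 have a marker of its own on the path? The calculation finds that C5-C7 reaches half of its change at 35% of the stretch of the path in which the bonds change, and that C5-C1 reaches half of its change at 40% of that stretch.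

Beyond the top, the same two distances from C5 are the thing to watch, along with the energy. The calculation finds that at 51% of the stretch of the path in which the bonds change the electronic energy at B3LYP-D3(BJ)/def2-SVP in the gas phase is 16.7 kcal/mol above the minimum at the reactant end of the path, with C5-C1 at 1.73 Å (bond order 0.72), C5-C7 at 2.04 Å (0.22).

Is there a pause anywhere, a second act? By the calculation, the path has a single stage.

One doubt is left: how much does the height depend on the method used? For the climb, the geometry's own method gives a barrier of 22.7 kcal/mol in electronic energy above the minimum at the reactant end of the path at B3LYP-D3(BJ)/def2-SVP in the gas phase. The second method, applied to the same geometries, gives a barrier of 25.0 kcal/mol in electronic energy above the minimum at the reactant end of the path at ωB97M-V/def2-TZVP//B3LYP-D3(BJ)/def2-SVP in the gas phase.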